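`C=[CH:4]C.C[N:5](O)[C:1](=O)O`

The bonds to account for are C1-H4, N5-C4, C4-H4 and N5-C1, in `C=[CH:4]C.C[N:5](O)[C:1](=O)O>>C=[C:4](C)[N:5](C)O.O=[CH:1]O`. The steps classed with this one are steps that start from two molecules, taken from a public data set and computed anew; they share one pattern of bonds with it: a carbon-hydrogen bond forms, a carbon-nitrogen bond forms, a carbon-hydrogen bond breaks and a carbon-nitrogen bond breaks. The sorting looks at the changing bonds and at which of them share an atom, at nothing beyond in the molecules; the members hold up to 9 non-hydrogen atoms.

Propene brings C4, its central carbon, which bears H4, a methyl group and a double bond to the methylene end. The partner is a carbamic acid. Its nitrogen, N5, bears a methyl group, a hydroxyl group and C1, and C1 carries a carbonyl oxygen and a hydroxyl group as well. As drawn, N5 has three single bonds and C1 has a double bond to oxygen, with a hydrogen on neither atom. H4 passes from one molecule to the other: C4-H4 breaks and C1-H4 forms. N5 makes the opposite trip: N5-C1 breaks and N5-C4 forms. At the saddle point the reacting atoms C4, H4, C1 and N5 form a ring of four atoms, with each of the four changing bonds as one side. Two separate molecules come out. In `C=[C:4](C)[N:5](C)O`, C4 bears N5 where H4 was, giving an alkene carbon with a nitrogen substituent. In `O=[CH:1]O`, which is formic acid, C1 bears the former H4 where N5 was.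

Both barriers are electronic energies in the gas phase, counted from the separated molecules, on geometries from B3LYP-D3(BJ)/def2-SVP. From B3LYP-D3(BJ)/def2-SVP to ωB97M-V/def2-TZVP this step's barrier goes from 86.2 kcal/mol to 92.5 kcal/mol: by +6.3 kcal/mol. Among the 60 steps of its class computed alike the median move is +6.6 kcal/mol; between +4.9 kcal/mol and +11.8 kcal/mol lie eight of ten: this step lies inside that span. The rule to carry over to a next step of this class computed alike: barrier at B3LYP-D3(BJ)/def2-SVP plus the class's median gives the barrier at ωB97M-V/def2-TZVP, within 5.2 kcal/mol for eight of ten or more of the steps counted. If nothing is added, this step's barrier at B3LYP-D3(BJ)/def2-SVP is 6.3 kcal/mol off the one at ωB97M-V/def2-TZVP; with the median added the sum reads 92.8 kcal/mol and misses by 0.3 kcal/mol: within the allowance. The 60 steps counted include this step.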